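The forecaster's opening thought on seeing the structures would go to the carbanion carbon at the benzylic position. The step as drawn is `N#Cc1ccc[c:7]([CH-:1][O:2][CH2:4][CH:6]=[CH2:9])c1>>N#Cc1ccc[c:7]([C@@H:1]([CH2:9][CH:6]=[CH2:4])[O-:2])c1`. The step drawn here, read from left to right, is a [2,3]-Wittig rearrangement. On the left, C1 is the anionic carbon, bonded to the ring carbon C7 and to the ether oxygen O2. O2 is bonded in turn to C4, C4 is bonded to C6, and C6 carries a double bond to the terminal carbon C9. The cyano group stands on the ring meta to C7. On the right, C1 is bonded to C9, O2 is an alkoxide oxygen, and the double bond joins C6 and C4. The bond C9-C1 forms in this step and the bond C4-O2 breaks. C9-C6 drops to a single bond and C6-C4 rises to a double bond. Neither the ring nor the cyano group changes in the drawing.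

The forecaster reasoned that the ring and the cyano group would lower the energy of the carbanion and raise the barrier somewhat. It reasoned that conversion of a delocalized carbanion into an oxygen-centred anion should be strongly downhill. The forecaster argued that such a step should have a transition state that resembles the reactant. The bond C4-O2 should be only modestly stretched at that point, and the new bond C9-C1 should still be long. The forecaster reasoned that C1 would have to localize its electron density to bond to C9. That cost should keep the barrier from vanishing. The forecaster inferred a definite value for the barrier and a definite length for each of the two bonds. The forecaster judged that the transition state would be early.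

The climb is the place to begin. Unless something else is named, an energy here is a free energy (low modes after Grimme, 1 atm) at ωB97M-V/def2-TZVP on geometries from B3LYP-D3(BJ)/def2-SVP in the gas phase and a barrier is counted from the reactant at its lowest located minimum. The calculation arrives at a barrier of 12.3 kcal/mol above the reactant at its lowest located minimum, in free energy (low modes after Grimme, 1 atm) at ωB97M-V/def2-TZVP//B3LYP-D3(BJ)/def2-SVP in the gas phase. The blind forecast of 16.0 kcal/mol for the barrier in free energy (low modes after Grimme, 1 atm) above the reactant at its lowest located minimum at ωB97M-V/def2-TZVP//B3LYP-D3(BJ)/def2-SVP in the gas phase came out 3.7 kcal/mol too high. The step as a whole carries a -21.4 kcal/mol reaction energy between the reactant and the product, each at its lowest located minimum, in free energy (low modes after Grimme, 1 atm) at ωB97M-V/def2-TZVP//B3LYP-D3(BJ)/def2-SVP in the gas phase.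

The geometry of the saddle point is the next question, beginning with the bond being made. The optimised structure has C9-C1 measuring 2.86 Å at the transition state. The forecast of 2.35 Å for C9-C1 came out 0.51 Å too short. The path then ends with C9-C1 measuring 1.61 Å at the product end of the path. The breaking bond begins as C4-O2 measuring 1.42 Å at the reactant end of the path. In the saddle-point structure the same bond appears as C4-O2 measuring 1.75 Å at the transition state. The forecast of 2.05 Å for C4-O2 came out 0.30 Å too long.

The electrons remain to be followed. By bond order is meant the Wiberg bond order in the IAO basis, by charge the IAO charge, at B3LYP-D3(BJ)/def2-SVP. The anionic carbon enters with a charge of -0.18 e on C1 at the reactant end of the path, and the saddle point has a charge of -0.05 e on C1 at the transition state. For the oxygen the pair is a charge of -0.38 e on O2 at the reactant end of the path and a charge of -0.42 e on O2 at the transition state. The methylene carbon attached to oxygen starts with a charge of -0.03 e on C4 at the reactant end of the path and arrives at a charge of -0.15 e on C4 at the transition state. The terminal alkene carbon starts with a charge of -0.29 e on C9 at the reactant end of the path and arrives at a charge of -0.33 e on C9 at the transition state.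

The two bonds that the drawing makes and breaks stand in the saddle point as C9-C1 with a bond order of 0.12 and C4-O2 with a bond order of 0.60. The three-carbon chain shows C6-C4 with a bond order of 1.23 and C9-C6 with a bond order of 1.69, and the link to the ring has C1-C7 with a bond order of 1.31. C4-O2 is further along than C9-C1 at the transition state. Along the path C4-O2 changes before C9-C1. As for the overall form, the path runs in two stages through a single transition state, with no minimum between them. In figures, C9-C1 has covered 13% of the way to its product bond order at the transition state, and C4-O2 has covered 39% of the way to its product bond order. The two forming and breaking bonds have made 26% of their change in bond order on average, with a synchronicity of 0.49 at the transition state. The blind forecast that the transition state would be early holds: the transition state is early.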